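`C[CH2:1]ON.[O:9]=[CH2:4]`

In the ethyl ether of hydroxylamine, the methylene carbon C1 carries a methyl group, the oxygen of the aminooxy group and two hydrogens, one of which is H1. That oxygen links C1 to a terminal amino nitrogen. The second reactant is formaldehyde, whose carbon C4 bears two hydrogens and a double bond to O9; O9 has no other neighbour. Both reactants are neutral and acyclic as drawn. The reaction as drawn is `C[CH2:1]ON.[O:9]=[CH2:4]>>C[CH:1](ON)[CH2:4][OH:9]`. What is called its class here: steps of two public data sets, computed anew, whose bonds form, break and change in order between the same elements and in the same pattern as this one's. C1 is a saturated carbon with four single bonds, whereas C4 has three neighbours, one of them joined by the double bond. The step adds a carbon-hydrogen bond of the ether across the carbon-oxygen double bond of formaldehyde, and every atom of both reactants appears in the one product. Two bonds form and one breaks: C1-C4 forms between the two carbons, O9-H1 forms at the oxygen, and C1-H1 breaks at the methylene carbon. C4-O9 drops to a single bond. H1 thus passes from carbon to oxygen in the same step. At the saddle point, the reacting atoms C1, C4, O9 and H1 form a ring of four atoms. The methyl group, the aminooxy oxygen and the amino nitrogen carry none of the changing bonds. In the product, the new carbon-carbon bond gives C1 a hydroxymethyl group in place of H1, and O9 is a hydroxyl oxygen bearing the former H1. Both barriers are electronic energies in the gas phase, counted from the separated molecules, on geometries from B3LYP-D3(BJ)/def2-SVP. This step's barrier is 73.1 kcal/mol at M06-2X/def2-TZVP and 74.3 kcal/mol at ωB97M-V/def2-TZVP: it moves by +1.2 kcal/mol. Of its class 89 steps are computed alike: for them that move has a median of +0.6 kcal/mol, and eight of ten lie between -0.9 kcal/mol and +1.2 kcal/mol: this step lies at the upper edge of that span. The barrier at M06-2X/def2-TZVP with the class's median added came within 1.5 kcal/mol of the barrier at ωB97M-V/def2-TZVP in eight of ten or more of these steps: allow for as much on a next step of the class. For this step too the sum came within the allowance: 73.7 kcal/mol, 0.6 kcal/mol from its barrier at ωB97M-V/def2-TZVP; without the median added the miss is 1.2 kcal/mol; this step is one of the 89 steps counted.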